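Notes to self on the cycloaddition of `[CH:9]#[N+:3][CH2-:7]` with `C[N:1](C)/[CH:5]=[CH:8]/C=O`. Bonds that change as drawn: C9-C8 forms and C7-C5 forms. With labels the whole step is `[CH:9]#[N+:3][CH2-:7].C[N:1](C)/[CH:5]=[CH:8]/C=O>>C[N:1](C)[C@H:5]1[CH2:7][N:3]=[CH:9][C@@H:8]1C=O`.

Reading the drawings. In `[CH:9]#[N+:3][CH2-:7]` the nitrogen N3 sits between the two carbon ends, C9 and C7, and carries the formal positive charge; C7 carries the formal negative one. In `C[N:1](C)/[CH:5]=[CH:8]/C=O` C5 bears the dimethylamino nitrogen N1 and C8 bears the aldehyde group. C9 goes to C8, C7 goes to C5, so a ring closes: C5, C7, N3, C9, C8, five atoms in the product `C[N:1](C)[C@H:5]1[CH2:7][N:3]=[CH:9][C@@H:8]1C=O`. C8-C5 drops to a single bond. In the product drawing N3 holds a double bond to C9, and the amino and aldehyde groups end up on neighbouring ring carbons. In the transition state the aldehyde carbonyl group is s-cis to the reacting C8-C5 double bond.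

All structures, saddle point and minima alike, were optimised at B3LYP-D3(BJ)/def2-SVP in the gas phase. Every further level is a set of single points on these same geometries.

Questions I want answered here. How high is the barrier where the geometry was found? What does each of the further levels give for it, and what for the reaction energy?

Convention before any energy: energies are given in electronic energy at B3LYP-D3(BJ)/def2-SVP in the gas phase, unless something else is named, and a barrier is counted from the separated molecules.

Starting with the geometry's own level, the saddle point comes with an 8.4 kcal/mol barrier in electronic energy above the separated molecules at B3LYP-D3(BJ)/def2-SVP in the gas phase. The product side closes the step with a reaction energy of -51.5 kcal/mol in electronic energy between the separate, relaxed molecules of the two sides at B3LYP-D3(BJ)/def2-SVP in the gas phase.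

Next, same basis set name, other functional name. On the same geometries the calculation yields a 7.5 kcal/mol barrier in electronic energy above the separated molecules at PBE0-D3(BJ)/def2-SVP//B3LYP-D3(BJ)/def2-SVP in the gas phase. Against the starting value, in electronic energy in the gas phase, the change from B3LYP-D3(BJ)/def2-SVP to PBE0-D3(BJ)/def2-SVP//B3LYP-D3(BJ)/def2-SVP moves the barrier, counted from the separated molecules, by 0.9 kcal/mol, which counts as about the same. For the ring closure as a whole I note a reaction energy of -61.2 kcal/mol in electronic energy between the separate, relaxed molecules of the two sides at PBE0-D3(BJ)/def2-SVP//B3LYP-D3(BJ)/def2-SVP in the gas phase.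

Then back to the starting functional name with the other basis set. Here I get a 9.7 kcal/mol barrier in electronic energy above the separated molecules at B3LYP-D3(BJ)/def2-TZVP//B3LYP-D3(BJ)/def2-SVP in the gas phase. As for the shift, in electronic energy in the gas phase, the change from B3LYP-D3(BJ)/def2-SVP to B3LYP-D3(BJ)/def2-TZVP//B3LYP-D3(BJ)/def2-SVP raises the barrier, counted from the separated molecules, by 1.4 kcal/mol. The two sides are separated by a reaction energy of -47.7 kcal/mol in electronic energy between the separate, relaxed molecules of the two sides at B3LYP-D3(BJ)/def2-TZVP//B3LYP-D3(BJ)/def2-SVP in the gas phase.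

Now the two remaining entries in my notes. One of them has a 10.7 kcal/mol barrier in electronic energy above the separated molecules at ωB97X-D/6-311+G(d,p)//B3LYP-D3(BJ)/def2-SVP in the gas phase. Set beside the geometry's own level, in electronic energy in the gas phase, the change from B3LYP-D3(BJ)/def2-SVP to ωB97X-D/6-311+G(d,p)//B3LYP-D3(BJ)/def2-SVP raises the barrier, counted from the separated molecules, by 2.4 kcal/mol. Its product side stands at a reaction energy of -60.6 kcal/mol in electronic energy between the separate, relaxed molecules of the two sides at ωB97X-D/6-311+G(d,p)//B3LYP-D3(BJ)/def2-SVP in the gas phase.

The other one has a 10.5 kcal/mol barrier in electronic energy above the separated molecules at ωB97M-V/def2-TZVP//B3LYP-D3(BJ)/def2-SVP in the gas phase. For the ring closure it comes with a reaction energy of -61.1 kcal/mol in electronic energy between the separate, relaxed molecules of the two sides at ωB97M-V/def2-TZVP//B3LYP-D3(BJ)/def2-SVP in the gas phase. Its shift for the notebook: in electronic energy in the gas phase, the change from B3LYP-D3(BJ)/def2-SVP to ωB97M-V/def2-TZVP//B3LYP-D3(BJ)/def2-SVP raises the barrier, counted from the separated molecules, by 2.2 kcal/mol.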